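`C/[C:8]([CH3:3])=[C:4](\c1ccc(Cl)cc1)[CH:2]=[O:7]`

You have two bonds to deal with here: H3-O7 forms and H3-C3 breaks in `C/[C:8]([CH3:3])=[C:4](\c1ccc(Cl)cc1)[CH:2]=[O:7]>>C[C:8](=[CH2:3])/[C:4](c1ccc(Cl)cc1)=[CH:2]\[OH:7]`. The step drawn here, read from left to right, is a [1,5] sigmatropic shift of hydrogen from a methyl group, cis to the carbonyl group, to the oxygen of an enone or enal, giving a dienol. What is the reactant? It is an aldehyde: C2 is double-bonded to O7, carries one hydrogen and is joined to C4. C4 carries a para-chlorophenyl group and is double-bonded to C8. What sits on C8? Two methyl groups, and the one you want is the methyl carbon C3, which holds H3. Where does H3 go? It passes from C3 to O7. What happens to the chain of atoms between them? C3-C8 rises to a double bond, C8-C4 drops to a single bond, C4-C2 rises to a double bond, and C2-O7 drops to a single bond. What is the product? It is a dienol, with a methylene end at C3 and a hydroxyl group on C2. All barriers rest on electronic energies from B3LYP-D3(BJ)/def2-SVP; every barrier is taken from the reactant at its lowest located minimum; every structure stays as optimised in the gas phase; a solvent model changes the energy alone. For this step the calculation gives a barrier of 25.5 kcal/mol in the gas phase and of 26.2 kcal/mol in a conductor-like polarizable continuum model of acetonitrile, a shift of +0.7 kcal/mol with the change of medium. Looking at all 169 counted steps of this class, the shifts centre on a median of +1.1 kcal/mol, with eight of ten inside +0.7 kcal/mol to +1.5 kcal/mol; this step is one of the counted; it lies at the lower edge of that span. With a further step of the class in view, add 1.1 kcal/mol to its barrier in the gas phase to estimate the one in the conductor-like model of acetonitrile; that estimate has a margin of 0.4 kcal/mol, the farthest that the span runs from its median; no error of a continuum model is in that margin, only the spread of the shift. For the step at hand, 25.5 kcal/mol plus 1.1 kcal/mol gives 26.6 kcal/mol; computed in the conductor-like model of acetonitrile, the barrier is 26.2 kcal/mol, and that leaves 0.4 kcal/mol, inside the margin; with nothing added the gap would be 0.7 kcal/mol.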